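The smaller partner, `[CH2:3]=[CH:8][CH3:6]`, is an alkene with a methyl group next to its double bond. C6 is that methyl carbon and carries H6, C8 is the middle carbon, and C3 is the open methylene end. The other partner, `[CH2:5]=[CH:7]C(C)O`, is also a terminal alkene. Its methylene end is C5, and its inner alkene carbon C7 is joined to a carbon that bears a hydroxyl group and a methyl group. With labels the whole change is written `[CH3:6][CH:8]=[CH2:3].CC(O)[CH:7]=[CH2:5]>>CC(O)[CH2:7][CH2:5][CH2:3][CH:8]=[CH2:6]`.

Reading the product against the two partners gives the list of bonds. C5-C3 forms and joins the two carbon chains. C7-H6 forms while C6-H6 breaks, so the hydrogen passes from one molecule to the other. C6-C8 rises to a double bond, C8-C3 drops to a single bond, and C7-C5 drops to a single bond. The reacting atoms C3, C8, C6, H6, C7 and C5 make up a ring of six atoms at the transition state.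

What would one say of this from the drawings alone? The forecaster reasoned that all the changes should go through one cyclic, closed-shell transition state, so that no intermediate would be needed and the path would run in one stage. The forecaster judged that the carbon with the hydroxyl group should do next to nothing for the alkene beside it, and it reasoned that two plain alkenes would face a demanding climb. The forecaster thought that C5 would be the easier carbon to reach, so it expected C5-C3 to change before C7-H6. The forecaster argued that the transition state should be central, since it assumed a reaction that gives back only some energy over such a climb.

Now to the calculation, and to two conventions that come with it: barriers are counted from the complex of the two partners; unless something else is named they are given in electronic energy, in the gas phase, at B3LYP-D3(BJ)/def2-SVP. On the other one, the bond orders are of Wiberg's kind, in the IAO basis.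

The place to start is the reactant end, with an eye on how close H6 stands to C7 and how close C3 stands to C5. There, 1% into the stretch of the path in which the bonds change, the electronic energy at B3LYP-D3(BJ)/def2-SVP in the gas phase stands at 15.5 kcal/mol above the complex of the two partners; C7-H6 is 2.07 Å long (bond order 0.04), C5-C3 is 2.52 Å long (0.06), C6-H6 is 1.11 Å long (0.90).

The next thing to ask is how high the top of the path stands. The saddle point has a barrier in electronic energy above the complex of the two partners at B3LYP-D3(BJ)/def2-SVP in the gas phase that comes to 33.2 kcal/mol. A single-point energy on the same geometry yields a barrier in electronic energy above the complex of the two partners at ωB97M-V/def2-TZVP//B3LYP-D3(BJ)/def2-SVP in the gas phase that comes to 39.4 kcal/mol. On the height, the blind forecast of 33.0 kcal/mol for the barrier in electronic energy above the complex of the two partners at B3LYP-D3(BJ)/def2-SVP in the gas phase came out 0.2 kcal/mol too low, which counts as a hit.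

Where on the path does that top lie? The transition state comes at 50% of the stretch of the path in which the bonds change. As to its position, the blind forecast that the transition state would be central holds: judged by how far the bond changes have come, the transition state is central.

How does the hydrogen hand-over stand there? At the transition state, C6-H6 and C7-H6 are about equally far along. The sequence of the two new bonds: the blind forecast that C5-C3 would change before C7-H6 along the path stays open: the calculation does not settle it.

The forecast that the path would run in one stage holds: the path has a single stage.

What remains is the product end, where the same three bonds are worth a look again. In the computed path, 99% into the stretch of the path in which the bonds change, the electronic energy at B3LYP-D3(BJ)/def2-SVP in the gas phase stands at 1.9 kcal/mol below the complex of the two partners; C7-H6 is 1.09 Å long (bond order 0.89), C5-C3 is 1.71 Å long (0.94), C6-H6 is 1.91 Å long (0.05).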